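`C[CH:9]=[C:2]=O.COC[CH:7]=[O:8]>>COC[C@H:7]1[C@@H:9](C)[C:2](=O)[O:8]1`

`O=[C:2]=[CH:9]F.COC[CH:7]=[O:8]>>COC[C@H:7]1[C@@H:9](F)[C:2](=O)[O:8]1`

One class holds both reactions shown: taken from left to right as drawn, either one is a [2+2] cycloaddition of a ketene with a carbonyl compound to a beta-lactone.

The single change between the two drawings is the group on C9: a methyl group in the methyl member, a fluorine atom in the fluoro member. The left-hand side of each reaction holds two molecules: a ketene, with a double bond between C9 and C2, and a carbonyl compound with a double bond between C7 and O8 and a methoxymethyl group on C7. The right-hand side holds one molecule, a beta-lactone with a four-membered ring. In this ring, C9-C7 and C2-O8 are new bonds. C9-C2 drops to a single bond, and C7-O8 drops to a single bond. On the left-hand side the changed group stands on the terminal carbon of the ketene, C9. On the right-hand side it stands on the same atom, now a ring atom bonded to C2 and C7. On both sides it sits directly on an atom whose bonds change.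

The level B3LYP-D3(BJ)/def2-SVP and the gas phase are common to the four reaction energies; lower means further towards the negative; at 1.0 kcal/mol or less apart, two reaction energies are too close to call; either member's reaction energy is a difference between the separate, relaxed molecules of the two sides: right-hand side less left-hand side; reactants and products keep the structures optimised at B3LYP-D3(BJ)/def2-SVP, where their harmonic frequencies are computed as well; each free energy is that of ideal gases at 1 atm and 298.15 K; two molecules end as one in both reactions: translation and rotation are given up for vibration, a loss of entropy that the free energy counts and the electronic energy does not. Taken in electronic energy, the reaction energy is -35.5 kcal/mol in the methyl member's case and -45.7 kcal/mol in the fluoro member's, so that the fluoro member lies 10.2 kcal/mol lower. The reaction energies in free energy are -17.4 kcal/mol (the methyl member) and -27.8 kcal/mol (the fluoro member): the fluoro member is lower in reaction energy by 10.4 kcal/mol. Subtracting the methyl member's reaction energy from the fluoro member's gives the energy of a formal exchange: the fluoro member's reaction forwards, the methyl member's backwards. The shifts from electronic energy to free energy are +18.1 kcal/mol (the methyl member) and +17.9 kcal/mol (the fluoro member); the difference was -10.2 kcal/mol and becomes -10.4 kcal/mol: a change of 0.2 kcal/mol. For 461 pairs from 357 reactions of the class, a pair's difference changes by a median of 0.3 kcal/mol, against 18.1 kcal/mol for a reaction energy alone, both as sizes; in eight pairs out of ten the change is 0.7 kcal/mol or less; ranking is possible in electronic energy for 393 pairs: in free energy the ranking comes out the same in 378, opposite in none, too close to call in 15; that count includes this pair. If a further pair from the class is to be judged, estimate the difference in free energy by the one in electronic energy; eight times out of ten the two lie within 0.7 kcal/mol; the lower member stays the lower in 378 of 393 pairs that can be ranked; one reaction energy alone shifts by 18.1 kcal/mol in the median, at least double the 0.3 kcal/mol of a difference; what is measured is the change of the kind of energy, not the error of the harmonic treatment. Carried over unchanged, this pair's difference would be off by 0.2 kcal/mol, within the 0.7 kcal/mol allowed; in electronic energy as in free energy, the lower reaction energy belongs to the fluoro member.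

How often such an estimate holds was counted on some computed cases of the class; for further cases it may hold less often.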